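Seeing the two molecules, the forecaster thought of a four-ring closure between a carbonyl group and a cumulated double bond. To fix the names: partner A is `C=[C:5]=[C:6]=O`, which bears C5 and C6, and partner B is `[O:9]=[C:3](O)O`, which bears C3 and O9. As drawn, the whole change is `O[C:3](O)=[O:9].C=[C:5]=[C:6]=O>>C=[C:5]1[C:6](=O)[O:9][C:3]1(O)O`. Two bonds form, C3-C5 and O9-C6. The product `C=[C:5]1[C:6](=O)[O:9][C:3]1(O)O` is a four-membered lactone with a methylene group outside the ring, and its C3 carries two hydroxyl groups.

Now the reasoning from the structures alone. The forecaster argued that C6 should be strongly electrophilic, since it sits between an oxygen and a carbon of the cumulene. It reasoned that the lone pairs on O9 could attack C6 directly. The oxygen-carbon contact was therefore expected to be short at the saddle point. For the carbon-carbon contact the forecaster assumed a weaker pull, and it reasoned that the two hydroxyl groups would damp the electrophilic character of C3. C5 was thought to be only a mild nucleophile, so the forecaster expected C3-C5 to be long at the saddle point. On the energy, the forecaster judged that the oxygen-carbon interaction and a stable lactone should keep the barrier away from the extreme end for closures of this type. Weighing one short contact against one long contact, the forecaster concluded that the saddle point should be central.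

On to the calculation, geometry to start with. The reacting atoms C3, C5, C6 and O9 form a ring of four atoms at the saddle point, which carries a single imaginary frequency of 269i cm-1. The optimised structure has a C3-C5 distance of 1.70 Å at the transition state, against a C3-C5 distance of 1.52 Å at the product end of the path. For this carbon-carbon contact, the blind forecast of 2.25 Å for C3-C5 at the transition state came out 0.55 Å too long. The other side of the ring shows an O9-C6 distance of 2.53 Å, to be set beside an O9-C6 distance of 1.38 Å at the product end of the path. The blind forecast of 1.85 Å for O9-C6 at the transition state came out 0.68 Å too short.

Next question: how far has each bond come electronically? A note on definitions for later reading: the bond orders are of Wiberg's kind, in the IAO basis and the charges are IAO charges, at B3LYP-D3(BJ)/def2-SVP. On that footing C3-C5 stands at 67% of its change in bond order at the transition state, while O9-C6 stands at 9% of its change in bond order. The other two bonds of the ring come out as C6-C5 with a bond order of 1.33 and C3-O9 with a bond order of 1.34. As for the sequence, along the path C3-C5 changes before O9-C6, and along the path the bonds change in one stage. Charge moves between the fragments as well: partner A has given up 0.39 e of charge at the transition state. Atom by atom, C5 goes from a charge of -0.23 e on C5 at the reactant end of the path to a charge of -0.13 e on C5 at the transition state, and O9 goes from a charge of -0.53 e on O9 at the reactant end of the path to a charge of -0.61 e on O9 at the transition state. Averaging over the ring closure, the two forming bonds have made 38% of their change in bond order on average. Where that places the saddle point along the path: the blind forecast that the transition state would be central does not hold: the saddle point is early.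

Last, the energies. Convention for these notes: unless something else is named, an energy here is an electronic energy at M06-2X/def2-TZVP on geometries from B3LYP-D3(BJ)/def2-SVP in the gas phase, and a barrier is counted from the complex of the two partners. The product side comes out with a -15.5 kcal/mol reaction energy in electronic energy between the minima at the two ends of the path at M06-2X/def2-TZVP//B3LYP-D3(BJ)/def2-SVP in the gas phase. Two other functionals are worth keeping for comparison. One puts the climb at a 35.3 kcal/mol barrier in electronic energy above the complex of the two partners at B3LYP-D3(BJ)/def2-SVP in the gas phase. The second has a 31.6 kcal/mol barrier in electronic energy above the complex of the two partners at ωB97M-V/def2-TZVP//B3LYP-D3(BJ)/def2-SVP in the gas phase. The value to remember is a 32.7 kcal/mol barrier in electronic energy above the complex of the two partners at M06-2X/def2-TZVP//B3LYP-D3(BJ)/def2-SVP in the gas phase. Set against that number, the blind forecast of 32.0 kcal/mol for the barrier in electronic energy above the complex of the two partners at M06-2X/def2-TZVP//B3LYP-D3(BJ)/def2-SVP in the gas phase came out 0.7 kcal/mol too low, which counts as a hit.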